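`Fc1ccc([C:9]2=[C:1](C(F)(F)F)[C@H:5]3CC[C@@H:2]2[C:6]3=[O:8])cc1`

The fluorophenyl group stands on C9 and the trifluoromethyl group on C1, the two ends of the C9-C1 double bond. C9 is bonded to C2 and C1 to C5. The carbonyl carbon C6, which carries O8, bridges C2 and C5, and two methylene groups link C2 and C5 on the other side. The reaction as drawn is `Fc1ccc([C:9]2=[C:1](C(F)(F)F)[C@H:5]3CC[C@@H:2]2[C:6]3=[O:8])cc1>>[O+:8]#[C-:6].Fc1ccc([C:9]2=[CH:2]CC[CH:5]=[C:1]2C(F)(F)F)cc1`. As drawn, from left to right, this step is a cheletropic loss of carbon monoxide from a cyclic ketone to a diene. C2-C6 and C5-C6 break, C2-C9 and C1-C5 rise to double bonds, C9-C1 drops to a single bond, and C6-O8 rises to a triple bond.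

From the structures one would expect both breaking bonds to go in a single concerted event. The forecaster reasoned that the C9-C1 pi bond would overlap with the back of the breaking bonds and stabilize the transition state. The aryl group should delocalize that transition state by conjugation with the developing diene. The trifluoromethyl group should aid the concerted motion by lowering the alkene orbital that accepts density. The forecaster concluded that the barrier should lie well below that of an unassisted carbon-carbon cleavage. The forecaster argued that two carbon-carbon single bonds would be traded for one further pi bond, conjugation with the aryl ring and the strong bond of carbon monoxide. The forecaster judged that the electronic balance should be downhill.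

Barriers are counted from the reactant at its lowest located minimum; unless something else is named they are given in electronic energy, in the gas phase, at ωB97M-V/def2-TZVP//B3LYP-D3(BJ)/def2-SVP. The calculation finds a barrier in electronic energy above the reactant at its lowest located minimum at ωB97M-V/def2-TZVP//B3LYP-D3(BJ)/def2-SVP in the gas phase that comes to 38.2 kcal/mol. On the height of the climb, the blind forecast of 22.0 kcal/mol for the barrier in electronic energy above the reactant at its lowest located minimum at ωB97M-V/def2-TZVP//B3LYP-D3(BJ)/def2-SVP in the gas phase was 16.2 kcal/mol too low.

Zero-point energy comes next, with a barrier in electronic energy with zero-point energy above the reactant at its lowest located minimum at ωB97M-V/def2-TZVP//B3LYP-D3(BJ)/def2-SVP in the gas phase that comes to 35.5 kcal/mol. Enthalpy gives a barrier in enthalpy above the reactant at its lowest located minimum at ωB97M-V/def2-TZVP//B3LYP-D3(BJ)/def2-SVP in the gas phase that comes to 36.0 kcal/mol. The free energy then stands as a barrier in free energy (harmonic, 1 atm) above the reactant at its lowest located minimum at ωB97M-V/def2-TZVP//B3LYP-D3(BJ)/def2-SVP in the gas phase that comes to 34.7 kcal/mol. Going from electronic energy to free energy (harmonic, 1 atm) at B3LYP-D3(BJ)/def2-SVP in the gas phase lowers the barrier, counted from the reactant at its lowest located minimum, by 3.4 kcal/mol. The treatment of the low modes brings a barrier in free energy (low modes after Grimme, 1 atm) above the reactant at its lowest located minimum at ωB97M-V/def2-TZVP//B3LYP-D3(BJ)/def2-SVP in the gas phase that comes to 35.1 kcal/mol. A standard state fixes the reference at which each species is counted, and for a dissolved species that reference is a fixed molar concentration in place of a pressure. The harmonic treatment then has a barrier in free energy (harmonic, 1 M) above the reactant at its lowest located minimum at ωB97M-V/def2-TZVP//B3LYP-D3(BJ)/def2-SVP in the gas phase that comes to 34.7 kcal/mol. The low-mode treatment has a barrier in free energy (low modes after Grimme, 1 M) above the reactant at its lowest located minimum at ωB97M-V/def2-TZVP//B3LYP-D3(BJ)/def2-SVP in the gas phase that comes to 35.1 kcal/mol.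

The count also has a second zero, and from it the calculation reports a barrier in electronic energy above the minimum at the reactant end of the path at ωB97M-V/def2-TZVP//B3LYP-D3(BJ)/def2-SVP in the gas phase that comes to 38.1 kcal/mol.

The step ends with a reaction energy in electronic energy between the minima at the two ends of the path at ωB97M-V/def2-TZVP//B3LYP-D3(BJ)/def2-SVP in the gas phase that comes to 5.9 kcal/mol. Another level gives a reaction energy in electronic energy between the minima at the two ends of the path at B3LYP-D3(BJ)/def2-SVP in the gas phase that comes to 8.6 kcal/mol. Separation of the products leaves a reaction energy in electronic energy between the separate, relaxed molecules of the two sides at ωB97M-V/def2-TZVP//B3LYP-D3(BJ)/def2-SVP in the gas phase that comes to 8.4 kcal/mol. The blind forecast of -14.0 kcal/mol for the reaction energy in electronic energy between the separate, relaxed molecules of the two sides at ωB97M-V/def2-TZVP//B3LYP-D3(BJ)/def2-SVP in the gas phase was 22.4 kcal/mol too low.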